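The question: how high is the barrier of the step `FC(F)(F)[C:7]([CH:8]=[CH2:2])=[CH2:6].O=C/[CH:4]=[CH:5]/Cl>>O=C[C@H:4]1[CH2:2][CH:8]=[C:7](C(F)(F)F)[CH2:6][C@@H:5]1Cl` at each level of theory available, and by how much does it shift from one level to the next?

In `FC(F)(F)[C:7]([CH:8]=[CH2:2])=[CH2:6]` the trifluoromethyl group sits on C7, which also carries the methylene end C6 and is bonded to C8, and C8 carries the methylene end C2. In `O=C/[CH:4]=[CH:5]/Cl` the formyl group sits on C4 and the chlorine atom on C5, and a double bond joins C4 to C5. Two bonds must form, C2-C4 and C6-C5, and they close the six-membered ring of `O=C[C@H:4]1[CH2:2][CH:8]=[C:7](C(F)(F)F)[CH2:6][C@@H:5]1Cl`. C8-C7 rises to a double bond, while C2-C8, C7-C6 and C4-C5 each drop to a single bond.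

The step drawn here, read from left to right, is a Diels-Alder reaction.

At the saddle point the reacting atoms form a ring of six atoms, and the shape is endo, with the formyl group s-cis to the C4-C5 double bond. This saddle point and the minima on both sides were optimised at B3LYP-D3(BJ)/def2-SVP in the gas phase, and every other level is a single point on those geometries.

What barrier does each level give? What reaction energy? How large is each shift against the geometry's own level?

What follows is electronic energy at B3LYP-D3(BJ)/def2-SVP in the gas phase wherever nothing else is named, with each barrier counted from the separated molecules. The reference for the step is a barrier in electronic energy above the separated molecules at B3LYP-D3(BJ)/def2-SVP in the gas phase that comes to 9.5 kcal/mol. With the dispersion term left out, the same geometries give a barrier in electronic energy above the separated molecules at B3LYP/def2-SVP//B3LYP-D3(BJ)/def2-SVP in the gas phase that comes to 20.1 kcal/mol. The second single point gives a barrier in electronic energy above the separated molecules at B3LYP-D3(BJ)/6-31G(d)//B3LYP-D3(BJ)/def2-SVP in the gas phase that comes to 9.5 kcal/mol. The third yields a barrier in electronic energy above the separated molecules at M06-2X/6-31G(d)//B3LYP-D3(BJ)/def2-SVP in the gas phase that comes to 12.2 kcal/mol. The fourth has a barrier in electronic energy above the separated molecules at ωB97X-D/def2-SVP//B3LYP-D3(BJ)/def2-SVP in the gas phase that comes to 13.8 kcal/mol.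

Now the energy that separates the two sides of the step. The reference here is a -49.6 kcal/mol reaction energy in electronic energy between the separate, relaxed molecules of the two sides at B3LYP-D3(BJ)/def2-SVP in the gas phase. With the dispersion term left out, the same geometries give a -40.5 kcal/mol reaction energy in electronic energy between the separate, relaxed molecules of the two sides at B3LYP/def2-SVP//B3LYP-D3(BJ)/def2-SVP in the gas phase. The second single point gives a -48.8 kcal/mol reaction energy in electronic energy between the separate, relaxed molecules of the two sides at B3LYP-D3(BJ)/6-31G(d)//B3LYP-D3(BJ)/def2-SVP in the gas phase. The third yields a -54.6 kcal/mol reaction energy in electronic energy between the separate, relaxed molecules of the two sides at M06-2X/6-31G(d)//B3LYP-D3(BJ)/def2-SVP in the gas phase. The fourth has a -57.1 kcal/mol reaction energy in electronic energy between the separate, relaxed molecules of the two sides at ωB97X-D/def2-SVP//B3LYP-D3(BJ)/def2-SVP in the gas phase.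

That leaves the shifts of the barrier, taken in the same order. For the dispersion term, at B3LYP-D3(BJ)/def2-SVP, in electronic energy, the D3(BJ) dispersion term lowers the barrier, counted from the separated molecules, by 10.6 kcal/mol. For the second single point, set against B3LYP-D3(BJ)/def2-SVP, B3LYP-D3(BJ)/6-31G(d)//B3LYP-D3(BJ)/def2-SVP moves the barrier, counted from the separated molecules, by 0.0 kcal/mol, which counts as about the same, both in electronic energy in the gas phase. For the third, set against B3LYP-D3(BJ)/def2-SVP, M06-2X/6-31G(d)//B3LYP-D3(BJ)/def2-SVP raises the barrier, counted from the separated molecules, by 2.7 kcal/mol, both in electronic energy in the gas phase. For the fourth, set against B3LYP-D3(BJ)/def2-SVP, ωB97X-D/def2-SVP//B3LYP-D3(BJ)/def2-SVP raises the barrier, counted from the separated molecules, by 4.3 kcal/mol, both in electronic energy in the gas phase.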